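`COC[C:5]1=[C:1](C)[N:8](c2ccccc2)[C:6](=[O:3])[C:4]1=[O:2]`

Study notes, for later. The reactant is a five-membered ring with one nitrogen in it. N8 carries the phenyl group, C1 the methyl group and C5 the methoxymethyl group, and C5 and C1 share the ring's carbon-carbon double bond. The other two ring carbons are neighbouring carbonyl carbons: C6 holds O3 and C4 holds O2. C6 is bonded to N8 on one side and to C4 on the other, and O3 is its only other partner.

The reaction as drawn: `COC[C:5]1=[C:1](C)[N:8](c2ccccc2)[C:6](=[O:3])[C:4]1=[O:2]>>COC[C:5](/[C:1](C)=[N:8]/c1ccccc1)=[C:4]=[O:2].[C-:6]#[O+:3]`. As drawn, from left to right, this step is a loss of carbon monoxide from a pyrrole-2,3-dione to an imidoylketene.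

Now compare the two sides atom by atom. The left holds one molecule, the right two: an open chain and carbon monoxide. Two bonds break, N8-C6 and C6-C4, so C6 leaves with O3 and the ring is gone. The chain keeps all three groups, with the phenyl group on N8, the methyl group on C1 and the methoxymethyl group on C5. In the drawing, N8-C1 rises to a double bond, C4-C5 rises to a double bond, C6-O3 rises to a triple bond and C5-C1 drops to a single bond. C4 ends up bonded to C5 and O2 and to nothing else. N8 ends up bonded to C1 and the phenyl ring. The bonds to watch along the path are therefore the two at C6.

Now for energies and bond orders. The level is B3LYP-D3(BJ)/def2-SVP in the gas phase and the energies are given in electronic energy, unless something else is named; a barrier is counted from the minimum at the reactant end of the path. By bond order is meant the Wiberg bond order in the IAO basis, by charge the IAO charge.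

How long are N8-C6 and C6-C4 around the middle of the bond changes, and what is the energy there? 51% into the stretch of the path in which the bonds change, the electronic energy at B3LYP-D3(BJ)/def2-SVP in the gas phase stands at 42.8 kcal/mol above the minimum at the reactant end of the path; N8-C6 is 2.07 Å long (bond order 0.33), C6-C4 is 2.20 Å long (0.30).

Where does the transition state lie? The transition state lies at 59% of the stretch of the path in which the bonds change, and judged by how far the bond changes have come, the transition state is late. The path has a single stage.

How high is the barrier for losing C6 and O3 from the ring? The calculation gives a 43.2 kcal/mol barrier in electronic energy above the minimum at the reactant end of the path at B3LYP-D3(BJ)/def2-SVP in the gas phase, and beside it a 41.2 kcal/mol barrier in electronic energy above the minimum at the reactant end of the path at ωB97M-V/def2-TZVP//B3LYP-D3(BJ)/def2-SVP in the gas phase.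

And what do N8-C6 and C6-C4 look like towards the close of the stretch? 98% into the stretch of the path in which the bonds change, the electronic energy at B3LYP-D3(BJ)/def2-SVP in the gas phase stands at 39.5 kcal/mol above the minimum at the reactant end of the path; N8-C6 is 2.55 Å long (bond order 0.10), C6-C4 is 2.81 Å long (0.03). The point at 98% of that stretch is not the path's end: its energy stands 4.9 kcal/mol above the minimum at the product end of the path. Overall the step comes with a 34.6 kcal/mol reaction energy in electronic energy between the minima at the two ends of the path at B3LYP-D3(BJ)/def2-SVP in the gas phase. B3LYP-D3(BJ)/def2-SVP puts this step's reaction energy too high: on the same geometries ωB97M-V/def2-TZVP gives +26.3 kcal/mol.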